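Take nothing on trust beyond what is drawn: `[C@@H](C)(CC(=O)NCc1ccc2c(c1)[nH]c(=O)c[n:9]2)c1c(cccc1F)F.c1(F)ccc([CH2:7][Br:5])cc1>>c1c(=O)[nH]c2cc(CNC(C[C@H](c3c(cccc3F)F)C)=O)ccc2[n+:9]1[CH2:7]c1ccc(cc1)F.[Br-:5]`. C7 is a methylene carbon carrying Br5 and a benzene ring, and that ring has a fluorine para to C7. N9 is a ring atom of the fused heterocycle and bears no hydrogen. Its neighbours are a ring-fusion carbon and a ring carbon bearing one hydrogen, and that carbon is joined to a carbonyl carbon. The side chain with the amide and the difluorophenyl ring stands on the benzo ring of the heterocycle, and none of its atoms reacts. N9-C7 forms and C7-Br5 breaks; in the product N9 carries a formal positive charge and Br5 is bromide. As drawn, the step is a displacement of halide from an alkyl halide by the ring nitrogen of a pyridine-type heteroarene.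

What has to be known now? How long are the two bonds at the transition state, do the three atoms stand in line, and which way does charge go? Any distance needs a reference, and the computation yields C7-Br5 of length 1.96 Å at the path's reactant end and N9-C7 measuring 1.49 Å at the product end. And between those two pictures? The saddle point shows an N9-C7 length of 1.88 Å and C7-Br5 at 2.66 Å in the transition state. Are N9, C7 and Br5 in line? The optimised structure shows an angle N9-C7-Br5 of 166° in the transition structure. What do those distances amount to as bonding? Charges and Wiberg bond orders stem from GFN2-xTB. On that scale the computation finds N9-C7 with a bond order of 0.48 in the transition structure and C7-Br5 with a bond order of 0.30. Which partner has given electrons to the other? The substrate has given up charge at the transition state, and the fluorobenzyl bromide has taken up charge at the transition state.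

One question remains: what does this structure cost? Behind both energies and geometries stands a neural network potential named OrbMol v2. Gas-phase electronic energy is meant, measured from the separated molecules, unless noted. For this step the computed answer is a barrier of 31.1 kcal/mol. A single initial conformer lies behind the barrier. The potential was trained to match ωB97M-V in def2-TZVPD.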